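On seeing `C=[C:9](/[C:7](C)=[CH:2]\C)/[C:5](N)=[N:1]\[H]` beside its two products, `C=[C:9]=[C:7](C)[CH2:2]C` and `N[C:5]#[N:1]`, the forecaster thought of a hydrogen handed over inside a ring of reacting atoms. The forecaster pictured that ring as made up of N1, C5, C9, C7, C2 and H1.

The drawn structures themselves say the following. In the reactant H1 sits on N1, and C5 is bonded to C9. In the products the former H1 sits on C2, and C5 and C9 belong to different molecules. Between the two drawings C2-H1 forms, N1-H1 breaks and C5-C9 breaks. The three remaining bonds of the ring change their order. No formal charge appears on either side.

For the barrier, the forecaster reasoned that a carbon-carbon single bond would have to be given up to a large extent at the transition state. It reasoned that this should make the activation demanding. Two things were expected to ease the cost. The forecaster judged the bond from nitrogen to hydrogen to be weaker and more polar than one from carbon to hydrogen. It thought that the amino group on C5 would support the developing cyano group, and that the strong multiple bond made there should help pay for the lost single bond. The forecaster concluded that the barrier should sit somewhat under that of the hardest all-carbon relatives.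

For the geometry, the forecaster expected H1 to lie roughly in the middle between N1 and C2, with the new bond to C2 stretched. The breaking bond between C5 and C9 was expected to be clearly extended. The forecaster argued that the energetic cost of the products would push the geometry toward them, but that the closed ring should keep the changes balanced. A central transition state was what it expected.

The energies are electronic energies at B3LYP-D3/TZVP in the gas phase, each side as the set optimised it, each molecule on its own: the energies and the saddle point come from the RGD1 data set, which assigned the saddle point to this reaction with a trained classifier and reports no path followed from it at a DFT level. Ours are the bond orders (Wiberg, IAO basis) and the IAO charges, at B3LYP-D3(BJ)/def2-SVP on the set's geometries.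

The geometry of the saddle point comes first, and within it the migrating hydrogen. The optimised structure has C2-H1 at 1.25 Å at the transition state, and the forecast of 1.45 Å for C2-H1 was 0.20 Å too long. On the other side of the same hydrogen stands N1-H1 at 1.48 Å. The heavy-atom bond that is given up appears as C5-C9 at 2.02 Å; here the forecast of 2.15 Å for C5-C9 was 0.13 Å too long, which counts as a hit.

The bond orders describe the same picture in another currency. The analysis assigns C2-H1 with a bond order of 0.56 and N1-H1 with a bond order of 0.32. Of the two bonds that break, the bond order of C5-C9 at the transition state, 0.43, is larger than that of N1-H1, 0.32. The three bonds that only change their order are C5-N1 with a bond order of 2.26 at the transition state, C9-C7 with a bond order of 1.42 and C7-C2 with a bond order of 1.24.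

Expressed as shares of each bond's change between reactant and product, C2-H1 stands at 60% of its change in bond order, and N1-H1 stands at 65% of its change in bond order. For the carbon-carbon bond, C5-C9 stands at 56% of its change in bond order. Over the set, the three forming and breaking bonds have made 60% of their change in bond order on average, and the spread among them is condensed in a synchronicity of 0.96 at the transition state. On the position of the saddle point, the blind forecast that the transition state would be central does not hold: this is a late transition state.

The energies remain. For the products the calculation returns a reaction energy of 29.6 kcal/mol. The way back carries a reverse barrier of 29.9 kcal/mol above the separate products. In the forward direction the data set has a barrier above the reactant that comes to 59.5 kcal/mol; the blind forecast of 44.0 kcal/mol for the barrier was 15.5 kcal/mol too low.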